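Bonds to make and break, atom labels as in this drawing: `CO[C:3](=[O:6])[CH-:2][N+:8]#[C:9]c1ccc(C(C)=O)cc1>>CO[c:3]1[o:6][c:9](-c2ccc(C(C)=O)cc2)[n:8][cH:2]1`. As drawn, from left to right, this step is a ring closure of a C-acyl nitrile ylide to an oxazole. C9-O6 is the one new bond on the right, and no connection between two atoms breaks; every other change in the drawing is a change of bond order. The left side is a single open-chain molecule with two formal charges, minus on C2 and plus on N8, and it is neutral overall. C9-N8 is drawn there as a triple bond. C3-O6 is drawn as the carbonyl double bond of a methyl ester, with O6 as the carbonyl oxygen. The right side is a single neutral molecule with no formal charge on any atom, an oxazole, which is a five-membered ring with one oxygen and one nitrogen in it. O6 is the ring oxygen there and N8 the ring nitrogen. C3-O6 drops to a single bond. C2-C3 rises to a double bond. C9-N8 drops to a double bond in the Kekulé drawing of the ring, which puts C9 between O6 and N8. The methoxy group stands on C3, where the ester's carbon becomes a ring carbon. The para-acetylphenyl group stands on C9. The one ring hydrogen stands on C2, the carbon that carried the minus charge. The two reaction energies told here are taken between the reactant and the product, each at its lowest located minimum, as the product side's energy less the reactant side's; the geometries, the harmonic frequencies and the energies all come from one level, B3LYP-D3(BJ)/def2-SVP in the gas phase; the class is one in which one molecule becomes another. This step's reaction energy is -23.3 kcal/mol in electronic energy and -21.2 kcal/mol with zero-point energy: a correction of +2.1 kcal/mol. Every vibration keeps some energy even at absolute zero, its zero-point energy, and the correction is the change of that energy; the number of molecules stays the same, so no free motion is traded for vibration: the correction comes from vibrations that have grown stiffer or softer. Over all 17,607 computed steps in which one molecule becomes another, whatever their class, none larger than 26 non-hydrogen atoms, the correction has a median of 0.0 kcal/mol, and four in five lie between -0.9 kcal/mol and +1.9 kcal/mol; without a class to go by, the rule by the count of molecules gives the estimate: the electronic reaction energy itself, with a margin of 1.9 kcal/mol. Narrowed to this class (54 counted steps) the median correction is +2.2 kcal/mol and four in five fall between +1.8 kcal/mol and +2.5 kcal/mol; this step's own correction lies inside that range. The reaction energy with zero-point energy of a further step of this class is estimated as its electronic reaction energy plus 2.2 kcal/mol, the margin being 0.4 kcal/mol (how far that range reaches from its median: at least four in five of the counted steps stay within that margin); a margin here is on the correction alone, not on the reaction energy's own accuracy. This step by the count of molecules: -23.3 kcal/mol unchanged, against -21.2 kcal/mol from the calculation, a gap of 2.1 kcal/mol, outside the count's margin of 1.9 kcal/mol. The class's rule, worked likewise: -23.3 kcal/mol plus 2.2 kcal/mol gives -21.1 kcal/mol, and that lies 0.1 kcal/mol from the computed -21.2 kcal/mol, inside the class's margin of 0.4 kcal/mol; of the two the class's rule lands nearer. B3LYP-D3(BJ)/def2-SVP puts this step's electronic reaction energy too high: on the same geometries ωB97M-V/def2-TZVP gives -30.7 kcal/mol.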